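`CCC/[N:9]=[C:5](\C)[O:3][c:8]1ccccc1`

A: The phenyl ring hangs on O3 through its ring carbon C8. O3 sits on C5, C5 also bears a methyl group and a double bond to N9, and N9 bears the propyl chain. The step as drawn is `CCC/[N:9]=[C:5](\C)[O:3][c:8]1ccccc1>>CCC[N:9]([C:5](C)=[O:3])[c:8]1ccccc1`.

A: As drawn, from left to right, this step is a Chapman rearrangement.

B: What must change?

A: C8-N9 forms and C8-O3 breaks. O3-C5 rises to a double bond, and C5-N9 drops to a single bond. So the phenyl ring moves from oxygen to nitrogen.

B: What would one expect from the structures alone?

A: The forecaster pictured the nitrogen lone pair attacking C8 in a substitution at the ring. It reasoned that the bare phenyl ring would offer nothing to accept the developing charge. It argued that the neutral oxygen would leave poorly. The forecaster thought the tether would force an acute approach on the nitrogen. The forecaster argued that each of these would add to the barrier.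

B: And the energy balance?

A: The forecaster expected the step to run downhill. It reasoned that an amide carbonyl with a delocalised nitrogen lone pair should outweigh the weaker carbon-nitrogen double bond of the imidate.

B: Then the climb. How is it counted?

A: Barriers are counted from the reactant at its lowest located minimum; unless something else is named they are given in electronic energy, in the gas phase, at ωB97M-V/def2-TZVP//B3LYP-D3(BJ)/def2-SVP. The calculation finds a barrier in electronic energy above the reactant at its lowest located minimum at ωB97M-V/def2-TZVP//B3LYP-D3(BJ)/def2-SVP in the gas phase that comes to 40.1 kcal/mol. The blind forecast of 45.0 kcal/mol for the barrier in electronic energy above the reactant at its lowest located minimum at ωB97M-V/def2-TZVP//B3LYP-D3(BJ)/def2-SVP in the gas phase was 4.9 kcal/mol too high.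

B: And once the nuclei vibrate?

A: Next comes a barrier in electronic energy with zero-point energy above the reactant at its lowest located minimum at ωB97M-V/def2-TZVP//B3LYP-D3(BJ)/def2-SVP in the gas phase that comes to 38.5 kcal/mol. Then stands a barrier in enthalpy above the reactant at its lowest located minimum at ωB97M-V/def2-TZVP//B3LYP-D3(BJ)/def2-SVP in the gas phase that comes to 38.4 kcal/mol. Beyond that lies a barrier in free energy (harmonic, 1 atm) above the reactant at its lowest located minimum at ωB97M-V/def2-TZVP//B3LYP-D3(BJ)/def2-SVP in the gas phase that comes to 39.5 kcal/mol.

B: And the soft vibrations?

A: The Grimme treatment gives each vibration an entropy between that of a harmonic oscillator and that of a free rotor, closer to the rotor the softer the vibration, while zero-point energy and enthalpy stay harmonic. It yields a barrier in free energy (low modes after Grimme, 1 atm) above the reactant at its lowest located minimum at ωB97M-V/def2-TZVP//B3LYP-D3(BJ)/def2-SVP in the gas phase that comes to 38.9 kcal/mol.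

B: And the standard state?

A: The harmonic treatment shows a barrier in free energy (harmonic, 1 M) above the reactant at its lowest located minimum at ωB97M-V/def2-TZVP//B3LYP-D3(BJ)/def2-SVP in the gas phase that comes to 39.5 kcal/mol. The Grimme treatment shows a barrier in free energy (low modes after Grimme, 1 M) above the reactant at its lowest located minimum at ωB97M-V/def2-TZVP//B3LYP-D3(BJ)/def2-SVP in the gas phase that comes to 38.9 kcal/mol.

B: Now the same geometries at other levels?

A: With the saddle point and the minima on both sides kept as optimised at B3LYP-D3(BJ)/def2-SVP, the barrier in electronic energy above the reactant at its lowest located minimum in the gas phase comes to 40.8 kcal/mol at B3LYP-D3(BJ)/def2-SVP, 44.5 kcal/mol at M06-2X/6-31G(d), 39.3 kcal/mol at PBE0-D3(BJ)/def2-SVP, 39.9 kcal/mol at ωB97X-D/6-311+G(d,p) and 40.1 kcal/mol at ωB97M-V/def2-TZVP.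

B: And measured against the geometry's own level?

A: Going from B3LYP-D3(BJ)/def2-SVP to M06-2X/6-31G(d)//B3LYP-D3(BJ)/def2-SVP, in electronic energy in the gas phase, raises the barrier, counted from the reactant at its lowest located minimum, by 3.7 kcal/mol. Next, going from B3LYP-D3(BJ)/def2-SVP to PBE0-D3(BJ)/def2-SVP//B3LYP-D3(BJ)/def2-SVP, in electronic energy in the gas phase, lowers the barrier, counted from the reactant at its lowest located minimum, by 1.5 kcal/mol. Finally, going from B3LYP-D3(BJ)/def2-SVP to ωB97X-D/6-311+G(d,p)//B3LYP-D3(BJ)/def2-SVP, in electronic energy in the gas phase, moves the barrier, counted from the reactant at its lowest located minimum, by 0.9 kcal/mol, which counts as about the same.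

B: Where does the step lead?

A: The path closes on a reaction energy of -17.7 kcal/mol in electronic energy between the minima at the two ends of the path at ωB97M-V/def2-TZVP//B3LYP-D3(BJ)/def2-SVP in the gas phase. Beside it stands a reaction energy of -18.7 kcal/mol in electronic energy between the minima at the two ends of the path at B3LYP-D3(BJ)/def2-SVP in the gas phase. The last entry is a reaction energy of -21.7 kcal/mol in electronic energy between the separate, relaxed molecules of the two sides at ωB97M-V/def2-TZVP//B3LYP-D3(BJ)/def2-SVP in the gas phase. The blind forecast of -18.0 kcal/mol for the reaction energy in electronic energy between the separate, relaxed molecules of the two sides at ωB97M-V/def2-TZVP//B3LYP-D3(BJ)/def2-SVP in the gas phase was 3.7 kcal/mol too high.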